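Which bonds change in the step `O=[C:2]1NC[C@@H]2[N:9]1[CH2:8]2>>O=[CH:2]NC[C@@H]1[N:9]=[CH:8]1`, and what barrier does the calculation give for it? The steps of one class all share one pattern of changing bonds between the same elements; in this step a carbon-hydrogen bond forms, a carbon-hydrogen bond breaks, a carbon-nitrogen bond breaks and a carbon-nitrogen single bond becomes a double bond; the members are steps that start from one molecule, taken from two public data sets and computed anew. The sorting looks at the changing bonds and at which of them share an atom, at nothing beyond in the molecule; the members hold up to 10 non-hydrogen atoms.

C2 is a carbonyl carbon: it bears a doubly bonded oxygen, N9 and a second nitrogen, unlabelled, which carries one hydrogen. C8 is a methylene carbon, and H8 is one of its two hydrogens; its other bonds go to N9 and to an unlabelled methine carbon. N9 bears three carbons, C2, C8 and that methine carbon, and no hydrogen. The reactant is bicyclic. A three-membered ring holds N9, C8 and the methine carbon. A five-membered ring holds C2, N9, the methine carbon, a methylene group and the second nitrogen, and the two rings share the bond from N9 to the methine carbon.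

In the step C8-H8 breaks, C2-H8 forms, C2-N9 breaks and C8-N9 rises to a double bond. At the saddle point the reacting atoms C2, H8, C8 and N9 form a ring of four atoms. The product has lost the five-membered ring: C2 now bears the oxygen, the second nitrogen and the former H8, an open formamide group. In the three-membered ring N9 now bears no substituent, and C8 bears one hydrogen.

In this class one molecule passes through the saddle point; level, geometries and harmonic frequencies: B3LYP-D3(BJ)/def2-SVP, gas phase; both barriers count from the minimum at the reactant end of the path. A barrier with zero-point energy is the electronic barrier plus the change in the energy that vibrations retain at absolute zero. -4.8 kcal/mol: that is the correction of this step, whose barrier is 98.6 kcal/mol in electronic energy and 93.8 kcal/mol with zero-point energy. Four in five of 83 counted steps of the class show a correction from -5.1 kcal/mol to -3.6 kcal/mol, median -4.1 kcal/mol; this step's correction lies inside that range. On a further step of the class take 4.1 kcal/mol off the electronic barrier and keep a margin of 1.0 kcal/mol: that held in at least four of five counted steps. For this step the median correction gives 94.5 kcal/mol, the computed barrier 93.8 kcal/mol: a gap of 0.7 kcal/mol, inside the margin.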